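`C=[C:6]([C:1](N)=O)/[CH:9]=[C:3](/N)[CH3:2]`

Study note, straight off the drawing: a primary amide group sits on C6 through its carbonyl carbon C1, a terminal methylene sits on C6 as well, and C9 joins C6 to C3, which carries an amino group and the methyl carbon C2: `C=[C:6]([C:1](N)=O)/[CH:9]=[C:3](/N)[CH3:2]>>C=[C:6]=[CH:9][C:3](N)=[CH2:2].N[CH:1]=O`. The class of this step gathers steps that start from one molecule, drawn from two public data sets and recomputed at one level, in each of which, as here, a carbon-hydrogen bond forms, a carbon-carbon bond breaks, a carbon-hydrogen bond breaks, two carbon-carbon single bonds become double bonds and a carbon-carbon double bond becomes a single bond. For the class it counts which bonds change and which of them share an atom, nothing else in the molecule; no member has more than 9 non-hydrogen atoms.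

The reactant is a single open-chain diene: the terminal methylene and C6 share one double bond, C9 and C3 share the other, and a single bond joins C6 to C9. H2 is one of the three hydrogens on the methyl carbon C2. C2-H2 breaks and C1-H2 forms, and C1-C6 breaks in the same step. C6-C9 rises to a double bond, C3-C9 drops to a single bond, and C2-C3 rises to a double bond. At the saddle point the reacting atoms C1, C6, C9, C3, C2 and H2 form a ring of six atoms. Two molecules come out. C1 now bears the former H2, which makes that fragment formamide. In the other product, C6 has double bonds on both sides and is the central carbon of an allene unit, and C2 is a methylene end.

The two barriers are taken from the minimum at the reactant end of the path; one level serves throughout, B3LYP-D3(BJ)/def2-SVP in the gas phase, for geometries and harmonic frequencies too; in this class one molecule passes through the saddle point. The energy that vibrations keep at absolute zero, the zero-point energy, differs between starting point and saddle point: that difference is added to the electronic barrier. This step's barrier is 74.0 kcal/mol in electronic energy and 69.0 kcal/mol with zero-point energy: a correction of -5.0 kcal/mol. Counted over 30 of the class's steps, the correction has a median of -4.6 kcal/mol; the middle four fifths reach from -5.7 kcal/mol to -3.9 kcal/mol; the step told here lies inside that range. The rule to carry over: electronic barrier less 4.6 kcal/mol gives the barrier with zero-point energy, within 1.1 kcal/mol for at least four in five counted steps. Tried on this step: 74.0 kcal/mol with 4.6 kcal/mol taken off comes to 69.4 kcal/mol; the calculation gives 69.0 kcal/mol: 0.4 kcal/mol off, inside the margin.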